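`COC(=O)C[C:3]#[N+:5][S-:1].C/[CH:9]=[CH:4]/OC(F)(F)F`

What sits on the reacting atoms? C3 is the carbon of a carbon-nitrogen triple bond, and it bears a methylene that leads on to the ester group. N5 carries a positive formal charge, and S1, at the end of the chain, carries a negative one. In the alkene, C4 bears an oxygen with a trifluoromethyl group on it, C9 bears a methyl group, and these two substituents are drawn trans across the double bond. The reaction as drawn is `COC(=O)C[C:3]#[N+:5][S-:1].C/[CH:9]=[CH:4]/OC(F)(F)F>>COC(=O)C[C:3]1=[N:5][S:1][C@H:4](OC(F)(F)F)[C@H:9]1C`.

Which bonds change? Two bonds form, C3-C9 and S1-C4. C9-C4 drops to a single bond, and C3-N5 is drawn double in the product. The product is drawn with a five-membered ring.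

The step drawn here, read from left to right, is a 1,3-dipolar cycloaddition of a nitrile sulfide to an alkene.

What could one foresee from these structures? The forecaster reasoned that the nitrile sulfide was a weakly bound, high-energy dipole with a small frontier gap. The forecaster expected that dipole to add readily. The forecaster judged that the methyl group and the damped oxygen donor would push the barrier somewhat above that of a bare dipole adding to ethylene. For the energy of reaction, the forecaster reasoned that the step traded one pi bond of the alkene and one of the triple bond for two new sigma bonds. It reasoned that the new sulfur-carbon bond would be relatively weak. The forecaster expected a strongly exothermic reaction that stopped short of the nitrile oxide case.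

How high is the barrier? The level is ωB97M-V/def2-TZVP//B3LYP-D3(BJ)/def2-SVP in the gas phase and the energies are given in electronic energy, unless something else is named; a barrier is counted from the separated molecules. The calculation finds a barrier in electronic energy above the separated molecules at ωB97M-V/def2-TZVP//B3LYP-D3(BJ)/def2-SVP in the gas phase that comes to 9.8 kcal/mol. The blind forecast of 14.0 kcal/mol for the barrier in electronic energy above the separated molecules at ωB97M-V/def2-TZVP//B3LYP-D3(BJ)/def2-SVP in the gas phase lies 4.2 kcal/mol over the calculated value.

What does that barrier become in other kinds of energy? The vibrations enter through a barrier in electronic energy with zero-point energy above the separated molecules at ωB97M-V/def2-TZVP//B3LYP-D3(BJ)/def2-SVP in the gas phase that comes to 11.1 kcal/mol.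

The enthalpy of activation is the heat content of the saddle point minus that of the separated molecules, with vibrational energy and the pressure-volume term included. For this step the enthalpy entry is a barrier in enthalpy above the separated molecules at ωB97M-V/def2-TZVP//B3LYP-D3(BJ)/def2-SVP in the gas phase that comes to 10.5 kcal/mol.

The picture in free energy opens with a barrier in free energy (harmonic, 1 atm) above the separated molecules at ωB97M-V/def2-TZVP//B3LYP-D3(BJ)/def2-SVP in the gas phase that comes to 25.5 kcal/mol. The treatment of the low modes brings in a barrier in free energy (low modes after Grimme, 1 atm) above the separated molecules at ωB97M-V/def2-TZVP//B3LYP-D3(BJ)/def2-SVP in the gas phase that comes to 26.1 kcal/mol. The change of standard state leads to a barrier in free energy (harmonic, 1 M) above the separated molecules at ωB97M-V/def2-TZVP//B3LYP-D3(BJ)/def2-SVP in the gas phase that comes to 23.7 kcal/mol. Both changes at once yield a barrier in free energy (low modes after Grimme, 1 M) above the separated molecules at ωB97M-V/def2-TZVP//B3LYP-D3(BJ)/def2-SVP in the gas phase that comes to 24.2 kcal/mol.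

What do other levels say on the same structures? On the geometries optimised at B3LYP-D3(BJ)/def2-SVP, the saddle point's and those of the minima on both sides, the barrier in electronic energy above the separated molecules in the gas phase comes to 2.9 kcal/mol at B3LYP-D3(BJ)/def2-SVP, 7.5 kcal/mol at M06-2X/6-31G(d), 7.8 kcal/mol at PBE0-D3(BJ)/def2-TZVP, 7.9 kcal/mol at ωB97X-D/def2-SVP and 9.8 kcal/mol at ωB97M-V/def2-TZVP. One by one, set against B3LYP-D3(BJ)/def2-SVP, M06-2X/6-31G(d)//B3LYP-D3(BJ)/def2-SVP raises the barrier, counted from the separated molecules, by 4.6 kcal/mol, both in electronic energy in the gas phase. In the same way, set against B3LYP-D3(BJ)/def2-SVP, PBE0-D3(BJ)/def2-TZVP//B3LYP-D3(BJ)/def2-SVP raises the barrier, counted from the separated molecules, by 4.9 kcal/mol, both in electronic energy in the gas phase. Finally, set against B3LYP-D3(BJ)/def2-SVP, ωB97X-D/def2-SVP//B3LYP-D3(BJ)/def2-SVP raises the barrier, counted from the separated molecules, by 5.0 kcal/mol, both in electronic energy in the gas phase.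

Where does the step lead? The path has a -47.1 kcal/mol reaction energy in electronic energy between the minima at the two ends of the path at ωB97M-V/def2-TZVP//B3LYP-D3(BJ)/def2-SVP in the gas phase. The geometry's own level has a -37.0 kcal/mol reaction energy in electronic energy between the minima at the two ends of the path at B3LYP-D3(BJ)/def2-SVP in the gas phase. The step also has a -54.5 kcal/mol reaction energy in electronic energy between the separate, relaxed molecules of the two sides at ωB97M-V/def2-TZVP//B3LYP-D3(BJ)/def2-SVP in the gas phase. The blind forecast of -40.0 kcal/mol for the reaction energy in electronic energy between the separate, relaxed molecules of the two sides at ωB97M-V/def2-TZVP//B3LYP-D3(BJ)/def2-SVP in the gas phase lies 14.5 kcal/mol over the calculated value.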